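Student: How close can somebody come to the transition state of this hydrogen shift with carbon-carbon coupling, if only the drawn structures are at hand?

Let us begin with what the forecaster could see, and what not. It had the two drawn reactants, the drawn product, the list of bonds that change, and the level and medium in which the answer was wanted. It had no energy, no length and no bond order from the calculation. The reaction is `C[C:6](C)=[N+:5]=[CH-:2].N[CH:3]=O>>C[C:6](C)([N:5]=[CH2:2])[C:3](N)=O`, and partner A is `[CH-:2]=[N+:5]=[C:6](C)C`, which bears C2, N5 and C6, and partner B is `N[CH:3]=O`, which bears C3 and H3. As drawn, C2 carries the formal negative charge and N5 the formal positive one. C6 bears two methyl groups. In the other molecule C3 is joined to a carbonyl oxygen, to an amino group and to H3. Reading reactants against product, C2-H3 forms, C6-C3 forms and C3-H3 breaks, and the charged cumulated chain ends as a neutral imine beside a quaternary carbon.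

Now the reasoning from those structures alone. The forecaster reasoned that the loss of the charged chain in exchange for a carbon-carbon single bond and an ordinary carbon-nitrogen double bond should release a great deal of energy. It thought that the amino group should make H3 somewhat hydridic, and that this should suit its transfer to C2. The forecaster argued that the two methyl groups on C6 would hamper the approach of C3 and would take some electrophilic character from that carbon. The forecaster concluded that the barrier should be accessible yet not trivial. On geometry, it expected C3-H3 to be stretched but not severed at the transition state. It expected C6-C3 to be still long there, since the hydrogen was thought to move more readily than the heavy atoms. The forecaster judged that a strong driving force would be balanced by heavy bond reorganisation, and that the transition state should therefore be central.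

Then the calculation, taken one question at a time, geometry first. The optimised saddle point has a single imaginary frequency of 1160i cm-1. The breaking bond starts with C3-H3 at 1.12 Å at the reactant end of the path, and the saddle point shows C3-H3 at 1.33 Å at the transition state. On this bond to hydrogen: the forecast of 1.35 Å for C3-H3 came out 0.02 Å too long, which counts as a hit. The hydrogen's new partner comes next, with C2-H3 at 1.47 Å. For the carbon-carbon contact the computed structure gives C6-C3 at 2.29 Å, to be set beside C6-C3 at 1.55 Å at the product end of the path. The blind forecast of 2.25 Å for C6-C3 at the transition state came out 0.04 Å too short, which counts as a hit.

Which atoms move in the imaginary mode? Here of the stretching of the three forming and breaking bonds in the imaginary mode, C3-H3 makes up 53%, and of the stretching of the three forming and breaking bonds in the imaginary mode, C2-H3 makes up 45%.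

For the energy a convention is needed: barriers are counted from the complex of the two partners; unless something else is named they are given in electronic energy, in the gas phase, at ωB97M-V/def2-TZVP//B3LYP-D3(BJ)/def2-SVP. Splitting the climb between the two molecules, the electronic distortion energy of partner B at B3LYP-D3(BJ)/def2-SVP in the gas phase, 17.6 kcal/mol, is smaller than that of partner A, 28.5 kcal/mol. Against that cost stands an electronic interaction energy of -28.2 kcal/mol between the two distorted partners at the transition state at B3LYP-D3(BJ)/def2-SVP in the gas phase. Counted from the free reactants, the geometry level yields a barrier of 18.0 kcal/mol in electronic energy above the separated molecules at B3LYP-D3(BJ)/def2-SVP in the gas phase. The figure that was asked for is a barrier of 31.3 kcal/mol in electronic energy above the complex of the two partners at ωB97M-V/def2-TZVP//B3LYP-D3(BJ)/def2-SVP in the gas phase. As to the height of the climb, the blind forecast of 20.0 kcal/mol for the barrier in electronic energy above the complex of the two partners at ωB97M-V/def2-TZVP//B3LYP-D3(BJ)/def2-SVP in the gas phase came out 11.3 kcal/mol too low. Beyond the saddle point the path ends with a reaction energy of -42.1 kcal/mol in electronic energy between the minima at the two ends of the path at ωB97M-V/def2-TZVP//B3LYP-D3(BJ)/def2-SVP in the gas phase.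

How far have the bonds come at the top? A word on the measure: bond orders are Wiberg bond orders in the IAO basis and charges are IAO charges, at B3LYP-D3(BJ)/def2-SVP. For the two bonds to hydrogen, C3-H3 has covered 41% of the way to its product bond order at the transition state, and C2-H3 has covered 43% of the way to its product bond order. For the coupling of the two carbons, C6-C3 has covered 31% of the way to its product bond order. Over all of them, on average the three forming and breaking bonds stand at 38% of their change in bond order. Regarding the place of the saddle point on the path, the blind forecast that the transition state would be central does not hold: the transition state is early.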